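`[CH:4]#[N+:5][O-:3].COC[C:2](C(=O)OC)=[CH2:9]>>COC[C@@:2]1(C(=O)OC)[O:3][N:5]=[CH:4][CH2:9]1`

`Cl[C:4]#[N+:5][O-:3].COC[C:2](C(=O)OC)=[CH2:9]>>COC[C@@:2]1(C(=O)OC)[O:3][N:5]=[C:4](Cl)[CH2:9]1`

The two reactions drawn here belong to one class: read from left to right, each is a 1,3-dipolar cycloaddition of a nitrile oxide to an alkene.

The hydrogen member and the chloro member share one alkene. Its terminal methylene carbon C9 is double-bonded to C2, and C2 carries a methoxymethyl group and a methyl ester group. Each member also has the same reacting atoms in its nitrile oxide: C4 is triple-bonded to N5, which bears a positive formal charge, and N5 is bonded to O3, which bears a negative formal charge. Two new bonds form in each member, C4-C9 and O3-C2. As drawn, neither member loses a connection between two atoms: C9-C2 drops to a single bond, and C4-N5, triple in the nitrile oxide, is drawn double in the product. The one group that differs is the substituent on C4, a hydrogen atom in the hydrogen member and a chlorine atom in the chloro member. It therefore sits directly on a reacting atom, one that gains a bond to C9. Each product is a five-membered ring of C2, O3, N5, C4 and C9. C2 bears the ester and methoxymethyl groups in that ring, and C4 bears the hydrogen or chlorine atom.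

For either member a barrier is the height above the separated molecules; every barrier below is computed at B3LYP-D3(BJ)/def2-SVP in the gas phase; gaps of 1.0 kcal/mol or less are left uncalled; both kinds of energy rest on the geometries computed at B3LYP-D3(BJ)/def2-SVP, and the harmonic frequencies are computed there too; to get the zero-point-corrected energy, the harmonic vibrations' zero-point energy is added to the electronic energy.

The hydrogen member's barrier stands at 7.3 kcal/mol and the chloro member's at 2.2 kcal/mol in electronic energy: the two lie 5.1 kcal/mol apart, and the chloro member has the lower barrier.

In the zero-point-corrected energy the barrier is 8.9 kcal/mol for the hydrogen member and 3.2 kcal/mol for the chloro member; between the two lies a gap of 5.7 kcal/mol, the chloro member being the lower.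

The hydrogen member's barrier moves by +1.6 kcal/mol from electronic energy to the zero-point-corrected energy, the chloro member's by +1.0 kcal/mol; the gap, the chloro member's barrier less the hydrogen member's, goes from -5.1 kcal/mol to -5.7 kcal/mol: a move of 0.6 kcal/mol.

Over 781 counted pairs, made of 884 reactions of this class, the median size of a barrier's move is 0.8 kcal/mol, that of a gap's move 0.2 kcal/mol; 0.4 kcal/mol or less holds for eight of ten gaps; the order that is called in electronic energy, in 445 pairs, stands in the zero-point-corrected energy in 422, is turned round in none and is too close to call in 23; this pair is among those counted.

Turning to a further pair of the class, take the gap in electronic energy as the estimate of the gap in the zero-point-corrected energy, usually to within 0.4 kcal/mol; a barrier by itself moves by 0.8 kcal/mol in the median, at least twice as far as a gap (0.2 kcal/mol); these numbers are on the change of the kind of energy alone, not on how true the harmonic treatment is.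

Here the gap moves by 0.6 kcal/mol and so lies beyond the 0.4 kcal/mol that eight of ten keep; the order of the two holds, with the chloro member the lower in electronic energy as in the zero-point-corrected energy.

How often such an estimate holds was counted on some computed cases of the class; for further cases it may hold less often.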